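The bonds that form and break are read off this aryl palladium bromide complex of methyl acrylate: `[Pd:4]<-1([c:3]2cccc(c2C)S(=O)(=O)Nc2cccc(n2)C)(<-[CH2:5]=[CH:6]1C(=O)OC)(<-[C:1]1N(C)C(=C(N1C)C)C)[Br:2]>>[Pd:4]<-1<-2(<-[C:1]3N(C(=C(N3C)C)C)C)([C@H:6](C(OC)=O)[CH2:5][c:3]32c(C)c(cc[cH]31)S(=O)(Nc1nc(C)ccc1)=O)[Br:2]`. In the drawing C3-C5 forms while Pd4-C5 breaks and Pd4-C3 loosens. What happens here is an insertion of an alkene into a bond between palladium and an aryl carbon. In the starting complex Pd4 carries a tetramethyl imidazolylidene carbene and bromide. C1 is the carbene carbon, held in a five-membered ring between nitrogen atoms that each carry a methyl group. The alkene C5-C6 sits side-on on Pd4, and C6 carries the methyl ester. The aryl ring has a methyl group on the carbon beside C3 and a sulfonamide on the carbon after that, and the sulfonamide nitrogen carries a methylpyridine ring. The energies and geometries are those of the neural network potential OrbMol v2. On Pd4, C3 lies opposite Br2 at the start and C6 opposite C1 at the end, and no rearranged form was computed. This is one step of the cycle, from a complex treated as formed. At the start the alkene already lies in the plane of the other ligands, and the cost of turning it from an upright form is not counted.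

The forecaster was given the drawing, the kind of step, the method and a note on the starting form, and no number. The forecaster placed the alkene opposite the strongly donating carbene, and judged that this weakened its hold and left it fairly ready to move. The bromide, a weak opposite partner, was taken to keep the bond to C3 short and strong, and a neutral metal seemed a less eager electrophile than a cationic one, so the forecaster looked for a moderate barrier, above those of cationic relatives but not severe. The ester was read as polarising the alkene, which made C5 the electrophilic end for aryl migration while C6 stayed on the metal, stabilised by the carbonyl. The forecaster credited the ortho methyl with some crowding and with holding the ring upright, already the geometry that migration needed, and dismissed the meta sulfonamide as remote. At the saddle the forecaster pictured a compact ring of atoms, with C3 still bonded as it migrated and its bond to the metal stretched only slightly. Trading an alkene pi bond for a carbon-carbon sigma bond looked strongly downhill, but the vacant site was only partly filled by the side-on arene hold, so a moderate exothermicity seemed likely.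

How far has the new bond formed along the path? At the outset C3-C5 is 2.69 Å, at the top 1.99 Å, at the finish 1.53 Å. What becomes of the metal's hold on the migrating carbon and the alkene? Pd4-C3 moves from 2.03 Å at the outset to 2.10 Å at the top. At the top Pd4-C5 is 2.32 Å; it is 2.31 Å at the outset and 2.69 Å at the finish, and at the top Pd4-C6 is 2.13 Å, at the finish 2.08 Å. C6-C5 measures 1.42 Å at the top, against 1.36 Å at the outset and 1.53 Å at the finish. What do the other ligands do meanwhile? At the outset Pd4-Br2 is 2.53 Å, at the top 2.46 Å, at the finish 2.43 Å. At the outset Pd4-C1 is 1.99 Å, at the top 2.03 Å, at the finish 2.07 Å. The angle C1-Pd4-Br2 is 85° at the outset, 88° at the top and 90° at the finish. In the end structure C5 is a methylene group bonded to C3 and C6, and C6 carries the ester and is bonded to Pd4. The ring that moved stays on Pd4 at the end, side-on through C3 and its neighbour. OrbMol v2 was fitted to ωB97M-V/def2-TZVPD, and a small network trained at this level on similar steps corrected its electronic energies. What does the step cost, and what does it return? Energies are gas-phase electronic energy, counted from the starting minimum. The step demands a climb of 10.7 kcal/mol to the saddle point. The barrier is that of one initial conformer. The end lies 12.1 kcal/mol below the start, which leaves a barrier of 22.8 kcal/mol for the way back.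

How did the forecast fare? The guess for the barrier, 17.0 kcal/mol, ended up 6.3 kcal/mol too high. On end minus start the forecaster offered -15.0 kcal/mol, which is 2.9 kcal/mol too low. On C3-C5 in the transition state the forecaster gave 2.05 Å, which is 0.06 Å too long, and on Pd4-C3 in the transition state the forecaster offered 2.11 Å, which is 0.01 Å too long.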